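`C[Si](C)(C)[N:6]=[N+:5]=[N-:8].C1CC1[CH:9]=[CH2:3]`

Notes to self on what "the barrier" of this cycloaddition means. Bonds: N6-C9 forms and N8-C3 forms. That joins the azide `C[Si](C)(C)N=[N+]=[N-]` through its two outer nitrogens to the two alkene carbons of `C=CC1CC1`. Labelled, the whole thing is `C[Si](C)(C)[N:6]=[N+:5]=[N-:8].C1CC1[CH:9]=[CH2:3]>>C[Si](C)(C)[N:6]1[N:5]=[N:8][CH2:3][C@H:9]1C1CC1`. N6 carries the trimethylsilyl group, C9 carries the cyclopropyl ring, C3 is the methylene end. As drawn, C9-C3 drops to a single bond and N6-N5 drops to a single bond. The reacting atoms N6, N5, N8, C3 and C9 form a ring of five atoms at the transition state, and the product `C[Si](C)(C)N1N=NC[C@H]1C1CC1` keeps them as its new ring.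

Questions to keep apart: how high is the saddle point, counted from what, and how does the figure move when the same geometries are scored with another functional or put into a continuum?

Convention for these notes: energies are given in electronic energy at ωB97M-V/def2-TZVP//B3LYP-D3(BJ)/def2-SVP in the gas phase, unless something else is named, and a barrier is counted from the separated molecules. On that footing the calculation gives a barrier in electronic energy above the separated molecules at ωB97M-V/def2-TZVP//B3LYP-D3(BJ)/def2-SVP in the gas phase that comes to 21.7 kcal/mol.

Starting point of the count. From where else can the climb be counted when two partners meet? The same saddle point also has a barrier in electronic energy above the complex of the two partners at ωB97M-V/def2-TZVP//B3LYP-D3(BJ)/def2-SVP in the gas phase that comes to 25.0 kcal/mol. How far apart do the two zeros lie at the level of the geometry itself? There, counted from the complex of the two partners the barrier in electronic energy at B3LYP-D3(BJ)/def2-SVP in the gas phase is 5.2 kcal/mol higher than counted from the separated molecules. Keep basis-set superposition in mind: with a double-zeta basis, partners that sit close use each other's basis functions, so the complex and the saddle point both come out a few kcal/mol too low relative to the separated molecules.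

Level of theory. The geometries stay fixed and only the energy evaluation changes: with the saddle point and the minima on both sides kept as optimised at B3LYP-D3(BJ)/def2-SVP, the barrier in electronic energy above the separated molecules in the gas phase comes to 15.6 kcal/mol at B3LYP-D3(BJ)/def2-SVP, 24.1 kcal/mol at M06-2X/def2-TZVP, 19.5 kcal/mol at ωB97X-D/def2-SVP and 21.7 kcal/mol at ωB97M-V/def2-TZVP. Against the geometry's own level, in electronic energy in the gas phase, the change from B3LYP-D3(BJ)/def2-SVP to M06-2X/def2-TZVP//B3LYP-D3(BJ)/def2-SVP raises the barrier, counted from the separated molecules, by 8.5 kcal/mol. For the other double-zeta evaluation, in electronic energy in the gas phase, the change from B3LYP-D3(BJ)/def2-SVP to ωB97X-D/def2-SVP//B3LYP-D3(BJ)/def2-SVP raises the barrier, counted from the separated molecules, by 3.8 kcal/mol. Reminder: whenever I quote one of these, quote functional and zero along with it.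

Medium, as the closing item. What does a continuum do to the climb? For the nonpolar case, going from the gas phase to a conductor-like polarizable continuum model of toluene at B3LYP-D3(BJ)/def2-SVP, in electronic energy, moves the barrier, counted from the separated molecules, by 0.6 kcal/mol, which counts as about the same. For the polar case, going from the gas phase to a conductor-like polarizable continuum model of acetonitrile at B3LYP-D3(BJ)/def2-SVP, in electronic energy, moves the barrier, counted from the separated molecules, by 1.0 kcal/mol, which counts as about the same.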